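Student: Looking at `c1ccc([N+:8](=[CH2:3])[O-:4])cc1.C/[CH:6]=[CH:2]/[N+](=O)[O-]>>C[C@@H:6]1[CH2:3][N:8](c2ccccc2)[O:4][C@H:2]1[N+](=O)[O-]`, how does this step run, and how high is its barrier?

Tutor: Partner A is `[CH2:3]=[N+:8]([O-:4])c1ccccc1`, which bears C3, O4 and N8, and partner B is `C/[CH:6]=[CH:2]/[N+](=O)[O-]`, which bears C2 and C6. Begin with the frontier orbitals of each. In the calculation, partner A has the HOMO of partner A at -6.2 eV at B3LYP-D3(BJ)/def2-SVP and the LUMO of partner A at -1.6 eV at B3LYP-D3(BJ)/def2-SVP. Partner B has the HOMO of partner B at -8.0 eV at B3LYP-D3(BJ)/def2-SVP and the LUMO of partner B at -2.4 eV at B3LYP-D3(BJ)/def2-SVP. Which filled orbital lies closer to the empty orbital of the other partner? The gap from the HOMO of partner B to the LUMO of partner A at B3LYP-D3(BJ)/def2-SVP, 6.4 eV, is larger than the gap from the HOMO of partner A to the LUMO of partner B at B3LYP-D3(BJ)/def2-SVP, 3.7 eV.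

The step drawn here, read from left to right, is a 1,3-dipolar cycloaddition of a nitrone to an alkene.

Now read the drawing. C3 carries two hydrogens and is double-bonded to N8, which also bears the phenyl ring and O4. In partner B, C6 carries the methyl group, C2 carries the nitro group, and a double bond joins them. Two bonds form, C3-C6 and O4-C2, and the product is a ring of five atoms. C3-N8 and C6-C2 each drop to a single bond. In what sequence do the new bonds form, and how high is the climb?

Go to the saddle point. The optimised structure has lengths of 2.05 Å for C3-C6 and 2.24 Å for O4-C2 at the transition state. The finished ring has a C3-C6 distance of 1.53 Å at the product end of the path and an O4-C2 distance of 1.39 Å.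

By bond order is meant the Wiberg bond order in the IAO basis, by charge the IAO charge, at B3LYP-D3(BJ)/def2-SVP. How far has each new bond come? The saddle point carries a C3-C6 bond order of 0.46 at the transition state and an O4-C2 bond order of 0.26. The bonds already present stand at a C3-N8 bond order of 1.29, a C6-C2 bond order of 1.43 and an N8-O4 bond order of 1.28. Put on a common scale, C3-C6 stands at 47% of its change in bond order, and O4-C2 stands at 24% of its change in bond order. As for the sequence, along the path C3-C6 changes before O4-C2. Seen whole, the path runs in one stage, and the transition state is early.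

Now the energy. Unless the sentence names something else, read every energy as electronic energy at ωB97M-V/def2-TZVP on geometries from B3LYP-D3(BJ)/def2-SVP in the gas phase and every barrier as measured from the complex of the two partners. The step has a barrier of 14.5 kcal/mol above the complex of the two partners, in electronic energy at ωB97M-V/def2-TZVP//B3LYP-D3(BJ)/def2-SVP in the gas phase. Where does it end? The path closes with a -31.6 kcal/mol reaction energy between the minima at the two ends of the path, in electronic energy at ωB97M-V/def2-TZVP//B3LYP-D3(BJ)/def2-SVP in the gas phase.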